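`C[C:8]#[N+:3][N-:1]c1ccc(F)cc1.CS(=O)(=O)[C:6]#[N:9]`

Notes to self on this step, starting from what is drawn. One partner is a chain of three heavy atoms, C8, N3 and N1. C8 carries a methyl group and is triple-bonded to N3. N3 bears the formal plus charge. N1 bears the formal minus charge and carries a para-fluorophenyl ring. The other partner is small: a methylsulfonyl group sits on C6, and C6 is triple-bonded to N9, which carries no group at all. So three of the four atoms that take a new bond have a group on them, and N9 is bare.

The reaction as drawn: `C[C:8]#[N+:3][N-:1]c1ccc(F)cc1.CS(=O)(=O)[C:6]#[N:9]>>CS(=O)(=O)[c:6]1[n:1](-c2ccc(F)cc2)[n:3][c:8](C)[n:9]1`.

As drawn, from left to right, this step is a 1,3-dipolar cycloaddition of a nitrile imine to a cyano group.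

The product has a five-membered ring. Going round it: C6, N1, N3, C8, N9. Two bonds form to close it, C8-N9 and N1-C6. The pairing as drawn puts N1 on the sulfonyl-bearing C6 and C8 on the bare N9, so N9 ends up between the methyl-bearing carbon and the sulfonyl-bearing carbon. N3 stands in the middle of the chain and takes no new partner. The methyl group stays on C8, the sulfonyl group on C6 and the fluorophenyl ring on N1, and the drawn product carries no formal charges.

Conventions for everything below: energies are given in electronic energy at B3LYP-D3(BJ)/def2-SVP in the gas phase and a barrier is counted from the complex of the two partners, unless something else is named. Also, the charges are IAO charges and the bond orders are of Wiberg's kind, in the IAO basis.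

Look at the distances C8-N9 and N1-C6 on the way up. The point at 25% of the stretch of the path in which the bonds change has an electronic energy at B3LYP-D3(BJ)/def2-SVP in the gas phase of 3.6 kcal/mol above the complex of the two partners, with 2.38 Å for C8-N9 (bond order 0.15), 2.21 Å for N1-C6 (0.23).

Where does the transition state lie? The transition state is reached at 28% of the stretch of the path in which the bonds change.

How high does it stand? The calculation finds a barrier of 3.6 kcal/mol in electronic energy above the complex of the two partners at B3LYP-D3(BJ)/def2-SVP in the gas phase. Beside it stands a barrier of 4.7 kcal/mol in electronic energy above the complex of the two partners at ωB97M-V/def2-TZVP//B3LYP-D3(BJ)/def2-SVP in the gas phase.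

How far have the two forming bonds come at the transition state? The two forming bonds have made 15% of their change in bond order at the transition state, on average: by that measure (under 40% early, over 60% late) it is early; where it lies on the way, in per cent of the stretch, is another measure.

Do C8-N9 and N1-C6 change one after the other, or in one go? Along the path N1-C6 and C8-N9 change together. The path runs in one stage. N1-C6 reaches half of its change at 61% of the stretch of the path in which the bonds change, and C8-N9 reaches half of its change at 63% of that stretch.

Look again at C8 with N9 and at N1 with C6. The point at 50% of the stretch of the path in which the bonds change has an electronic energy at B3LYP-D3(BJ)/def2-SVP in the gas phase of 0.9 kcal/mol below the complex of the two partners, with 2.05 Å for C8-N9 (bond order 0.44), 1.97 Å for N1-C6 (0.48).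

The path goes on beyond the point at 50% of that stretch: the energy there is still 80.1 kcal/mol above the minimum at the product end of the path. For the whole step the calculation gives a reaction energy that comes to -81.0 kcal/mol in electronic energy between the minima at the two ends of the path at B3LYP-D3(BJ)/def2-SVP in the gas phase.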